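The structures come first: `C[S@@+:5]([CH-:2]c1ccoc1)[CH:3]1CCC[CH2:9]1>>C[S:5][CH2:2]c1ccoc1.C1C[CH:3]=[CH:9]C1`.

As drawn, from left to right, this step is an alpha',beta elimination of a free sulfonium ylide over five centres, the ylide carbon taking the beta hydrogen, giving an alkene and a sulfide.

What sits at the sulfur and its carbanion neighbour? S5 carries a formal positive charge and three carbon groups: a methyl group, the cyclopentyl group through C3, and C2. C2 carries the formal negative charge, one hydrogen and a furan ring, joined through a furan carbon that is not bonded to the ring oxygen.

Which hydrogen is taken? C3 belongs to a ring of five carbons and bears one hydrogen besides S5. C9 is its neighbour in that ring, a methylene carbon, and H9 is one of its two hydrogens. The other three ring carbons are methylene groups as well.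

Which bonds change? H9-C2 forms, while H9-C9 breaks and C3-S5 breaks, and C9-C3 rises to a double bond.

What is new in the products? One molecule is cyclopentene, with its double bond between C3 and C9, each of which now bears one hydrogen. The other is a neutral sulfide, in which C2 has become a methylene carbon bearing the former H9, and the formal charges are gone.

Both barriers start from the reactant at its lowest located minimum; B3LYP-D3(BJ)/def2-SVP is the level of geometries, harmonic frequencies and energies alike; the gas is ideal, 1 atm, 298.15 K; in this class one molecule passes through the saddle point.

Zero-point energy, thermal enthalpy and entropy all change on the way up; the first two changes, and minus the temperature times the third, make the electronic barrier a free energy of activation.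

In electronic energy the barrier is 10.9 kcal/mol, in free energy 8.9 kcal/mol: this step's correction comes to -2.0 kcal/mol.

62 steps of the class are counted: their median correction is -1.9 kcal/mol, and four of five run from -2.4 kcal/mol to -1.3 kcal/mol; this step's correction lies inside that range.

Take 1.9 kcal/mol off a further step's electronic barrier to estimate its barrier in free energy; of the class's counted steps at least four in five lay within the margin, 0.6 kcal/mol.

10.9 kcal/mol less 1.9 kcal/mol leaves 9.0 kcal/mol; computed: 8.9 kcal/mol; the gap, 0.1 kcal/mol, lies inside the margin. This step's electronic barrier is better taken from ωB97M-V/def2-TZVP, which on the same geometries gives 21.3 kcal/mol.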